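Let us start with what is drawn on the board. The open chain is `C[C:7](=[C:2]=N)/[CH:9]=[CH:6]\O`. C7 carries a methyl group and is joined to C2, and C2 is doubly bonded on its other side to a nitrogen that bears one hydrogen. C7 is also joined to C9, and C9 is doubly bonded to C6, which carries the hydroxyl group. The product is `[H]/N=[C:2]1\[C:7](C)=[CH:9][CH:6]1O`, a ring of four carbons as drawn, with the nitrogen left outside the ring as an imine on C2 and the hydroxyl group still on C6.

Only one bond is new: C6-C2 forms. Around it the drawn double bonds shift. C7-C2 drops to a single bond, C7-C9 rises to a double bond, and C6-C9 drops to a single bond. At the transition state the reacting atoms form a ring of four atoms.

What would we say with no computer at hand? The forecaster reasoned that C2 should be electrophilic and, mistakenly, that the hydroxyl group would push electron density onto C6; in an enol that density goes to the far carbon, here C9. It reasoned from this mistaken premise that such a polarised bond formation should bring the barrier down. The forecaster thought the methyl group on C7 would be a spectator. Against that, it expected the small ring to cost something already at the saddle point, and it expected the nitrogen cumulene to be a weaker electrophile than its oxygen analogue. The forecaster pictured the motion as one torsion plus the shortening of one distance, so the saddle point should sit midway between chain and ring. It expected no hidden intermediate, since one bond would form with the pi system rearranging alongside.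

Now we walk the path, and we need our conventions: the level is B3LYP-D3(BJ)/def2-SVP in the gas phase and the energies are given in electronic energy, unless something else is named; a barrier is counted from the minimum at the reactant end of the path. For the bonds, bond orders are Wiberg bond orders in the IAO basis.

We keep our eyes on the gap between the two chain ends. 25% into the stretch of the path in which the bonds change, the electronic energy at B3LYP-D3(BJ)/def2-SVP in the gas phase stands at 39.5 kcal/mol above the minimum at the reactant end of the path; C6-C2 is 2.27 Å long (bond order 0.25).

Next we ask where the top lies: the transition state lies at 44% of the stretch of the path in which the bonds change. On that placement, the blind forecast that the transition state would be central holds: judged by how far the bond changes have come, the transition state is central.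

How high is the top? The climb comes out as a barrier of 44.1 kcal/mol in electronic energy above the minimum at the reactant end of the path at B3LYP-D3(BJ)/def2-SVP in the gas phase. Beside it stands a barrier of 44.1 kcal/mol in electronic energy above the minimum at the reactant end of the path at ωB97M-V/def2-TZVP//B3LYP-D3(BJ)/def2-SVP in the gas phase. The blind forecast of 24.0 kcal/mol for the barrier in electronic energy above the minimum at the reactant end of the path at B3LYP-D3(BJ)/def2-SVP in the gas phase was 20.1 kcal/mol too low.

Beyond the top we look at the same carbon-carbon contact once again, close to the product end. 99% into the stretch of the path in which the bonds change, the electronic energy at B3LYP-D3(BJ)/def2-SVP in the gas phase stands at 14.7 kcal/mol above the minimum at the reactant end of the path; C6-C2 is 1.67 Å long (bond order 0.88).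

As to the shape of the whole profile, the blind forecast that the path would run in one stage holds: the path runs in one stage.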